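The reactant is a five-membered ring that holds one oxygen, one nitrogen, a carbonyl carbon and a methylene group, and it carries an exocyclic methylene-imine group; the product is an epoxide whose quaternary carbon bears that same group and an isocyanate group.
`C=N[C:4]1=[N:2][C:1](=O)[CH2:9]O1>>C=N[C:4]1([N:2]=[C:1]=O)O[CH2:9]1`
C9-C4 forms and C9-C1 breaks, and the reacting atoms make up a ring of four atoms at the transition state.
The Wiberg bond orders (IAO basis, at B3LYP-D3(BJ)/def2-SVP) of the bonds that change, each at the reactant end of the path, at the transition state and at the product end: C9-C4 0.00, 0.42, 0.94; C9-C1 0.93, 0.30, 0.02; C1-N2 1.09, 1.52, 1.92; C4-N2 1.58, 1.10, 0.97.
C9-C1 joins the ring methylene group to the carbonyl carbon, C9-C4 joins that methylene group to the ring carbon between oxygen and nitrogen, and of the bonds that form or break, C9-C1, which breaks, has come furthest at the transition state, 69% of its change in bond order, and C9-C4, which forms, least, 44%.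
A synchronicity of 1 would mean that the bonds that form or break (C9-C4 and C9-C1) have all gone through the same share of their change in bond order at the transition state; it is 0.78, and the bonds that only change their order are not counted in it.
The IAO charges on the labelled atoms, at B3LYP-D3(BJ)/def2-SVP, in e, again at the reactant end of the path, the transition state and the product end: C9 -0.12, -0.25, -0.07; C1 0.42, 0.50, 0.53; N2 -0.40, -0.42, -0.35; C4 0.45, 0.52, 0.39.
C9 is the methylene carbon next to the ring oxygen, the atom that migrates from the carbonyl carbon to the carbon of the later epoxide, and at the transition state C9 is more negative than at the reactant end of the path, by 0.13 e, and than at the product end, by 0.18 e.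
Taken together, the labelled atoms bear more charge, whatever its sign, at the transition state than at either end of the path.
Reactant end of the path, transition state, product end: in that order, the sum of the Wiberg orders of the changing bonds that end at one atom: C9 (C9-C4 and C9-C1): 0.93, 0.72, 0.96, the transition state's the lowest of the three.
Of every 100 labelled atoms, in the steps computed for this set as this one was, that have two or more changing bonds and are more negative at the transition state than at either end of the path, the sum of these bonds' orders is lowest at the transition state, by 0.10 or more against both ends, in 95, neither lowest nor highest by that much in 5, and highest in 0; C9 is one of the 95 with the lowest sum at the transition state.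
For this migration of the methylene group, which turns the ring amide unit into an isocyanate group, the calculation gives a barrier of 80.6 kcal/mol in electronic energy above the minimum at the reactant end of the path at ωB97M-V/def2-TZVP//B3LYP-D3(BJ)/def2-SVP in the gas phase.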